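The bonds that have to be made and broken carry their atom labels in the reaction as drawn: `Fc1ccc(-c2ccc([C:6]3=[CH:7][C:2](=[O:3])[C:4](=[O:10])[O:5]3)cc2)cc1>>Fc1ccc(-c2ccc([C:6]([CH:7]=[C:2]=[O:3])=[O:5])cc2)cc1.[C-:4]#[O+:10]`. As drawn, from left to right, this step is a loss of carbon monoxide from a furan-2,3-dione to an alpha-oxoketene.

The reactant is a five-membered ring of four carbons and one oxygen, read round as C6, C7, C2, C4, O5 and back to C6. Inside this ring, a double bond joins C6 and C7. C2 and C4 are neighbouring carbonyl carbons, bonded to each other, with O3 on C2 and O10 on C4, each by a double bond. O5 is the ring oxygen, bonded by single bonds to C4 and to C6. Of the ring carbons, C7 bears the one hydrogen. C6 bears the aryl substituent: a benzene ring joined at its para position to a second benzene ring, which has fluorine para to the link between the two. This substituent and the hydrogen on C7 are drawn unchanged on both sides of the arrow.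

Two bonds break, O5-C4 and C4-C2. Both are bonds to C4, so C4 and O10 come out of the ring as one unit and the ring opens. No bond forms between atoms that were apart in the reactant. C4-O10, a double bond in the reactant, is drawn as a triple bond in carbon monoxide, with a formal negative charge on C4 and a formal positive charge on O10. In the organic product, O5-C6 rises to a double bond, and C6 is now a ketone carbon bearing the aryl substituent. C7-C6 drops to a single bond, and C2-C7 rises to a double bond. C2 now bears two double bonds, one to C7 and one to O3; the drawing shows O3-C2 as a double bond on both sides.

Both barriers count from the reactant at its lowest located minimum, at B3LYP-D3(BJ)/def2-SVP in the gas phase, with geometries and harmonic frequencies of that level; in this class one molecule passes through the saddle point. The energy that vibrations keep at absolute zero, the zero-point energy, differs between starting point and saddle point: that difference is added. In electronic energy 28.7 kcal/mol, with zero-point energy 25.9 kcal/mol: this reaction's correction comes to -2.8 kcal/mol. Over 313 counted reactions of the class: a median of -2.8 kcal/mol, -3.0 kcal/mol to -2.5 kcal/mol for four in five. Among these reactions a correction of -2.8 kcal/mol brought the electronic barrier to the one with zero-point energy, within a margin of 0.3 kcal/mol, in at least four cases in five. 28.7 kcal/mol less 2.8 kcal/mol leaves 25.9 kcal/mol; computed: 25.9 kcal/mol; the gap, 0.0 kcal/mol, lies inside the margin.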